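The forecaster thought first of a four-centre exchange on seeing `CC[C:1](C)([OH:8])[NH:3][C:6](C)=O`. It pictured the hydroxyl group on C1 shifting as a whole to the acyl carbon C6.

What I can read off the drawing myself. C1 carries an ethyl group, a methyl group, the hydroxyl oxygen O8 and the nitrogen N3. N3 is bonded to the acyl carbon C6, which carries a methyl group and the carbonyl oxygen. The products are the acid `C[C:6](=O)[OH:8]` and the imine `[H]/[N:3]=[C:1](\C)CC`. C6-O8 forms. N3-C6 breaks and C1-O8 breaks. C1-N3 rises to a double bond. The hydrogen on O8 and the hydrogen on N3 each sit on the same atom in the reactant and in the products. The reacting atoms C1, N3, C6 and O8 make a ring of four atoms at the transition state.

Now the reasoning toward the guesses. The forecaster reasoned that a ring this small at the saddle point should be costly in the gas phase. It thought some features would bring the cost down. The forecaster argued that C1 is tertiary and has a nitrogen donor next to it, so that C1-O8 could ionise toward an iminium-like carbon. The forecaster pictured a lone pair on the departing oxygen attacking the electrophilic C6. Against that, the forecaster reasoned that the amide's delocalisation would have to be given up and that the charge separation would have nothing to support it. From this balance it expected a barrier toward the cheaper side of its range for such rings.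

For the geometry, the forecaster judged that the highest point would have C1-O8 largely broken and O8 bonding to C6. It expected C6-O8 to be partly formed there. The forecaster reasoned that the nitrogen lone pair would be busy building the double bond to C1, so that N3-C6 should be only moderately stretched from its amide length. The forecaster concluded that the position would be central, since it thought the bond to the acyl carbon would be mostly intact while the oxygen transfer would be about midstream.

Bond orders (Wiberg, IAO basis) and IAO charges are ours, at B3LYP-D3(BJ)/def2-SVP on the geometries of the RGD1 data set. The saddle point and the energies are that set's own: electronic energies at B3LYP-D3/TZVP in the gas phase, each side as the set optimised it, each molecule on its own. The set assigned the saddle point to this reaction with a trained classifier, and it reports no path followed from it at a DFT level.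

Geometry comes before energies in these notes. For the new bond, the optimised saddle point has C6-O8 measuring 1.76 Å at the transition state. On that length: the forecast of 1.75 Å for C6-O8 is 0.01 Å shorter than the calculated value and counts as a hit. The amide bond comes next, and the structure shows N3-C6 measuring 1.65 Å. The forecast of 1.55 Å for N3-C6 is 0.10 Å shorter than the calculated value and counts as a hit. The third distance in the ring is C1-O8 measuring 2.04 Å.

Bond orders for the same picture: the analysis finds C6-O8 with a bond order of 0.51, N3-C6 with a bond order of 0.67 and C1-O8 with a bond order of 0.31. The bond that gains order appears as C1-N3 with a bond order of 1.38. As shares of each bond's change: C6-O8 stands at 47% of its change in bond order, and N3-C6 stands at 44% of its change in bond order. For the hydroxyl's old bond, C1-O8 stands at 67% of its change in bond order. Comparing the two breaking bonds: at the transition state, N3-C6 is less advanced than C1-O8. On average the three forming and breaking bonds stand at 53% of their change in bond order at the transition state. Where that puts the saddle point: the blind forecast that the transition state would be central holds: this is a central transition state.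

Energies to close. The two products give a 21.3 kcal/mol reaction energy. The way back has a reverse barrier of 37.6 kcal/mol above the separate products. In the forward direction the calculation gives a 58.9 kcal/mol barrier above the reactant. For my calibration, the blind forecast of 45.0 kcal/mol for the barrier lies 13.9 kcal/mol under the calculated value.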